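On the left of `CSc1ccc([N:7]=[N+:6]=[N-:8])cc1.CO[C:3]#[CH:5]>>CO[c:3]1[n:7](-c2ccc(SC)cc2)[n:6][n:8][cH:5]1`, N7 is the azide nitrogen that carries the aryl ring, and C3 is the alkyne carbon that carries the methoxy group through its oxygen. N8, the terminal azide nitrogen, carries no substituent, and C5, the other alkyne carbon, carries one hydrogen. N6 stands between N7 and N8 and also has no substituent; as drawn, N6 has the formal plus charge and N8 the formal minus charge. The aryl ring has a methylthio group on the ring carbon opposite the one bonded to N7, and that group is bonded to none of the reacting atoms.

So the two molecules are the aryl azide `CSc1ccc(N=[N+]=[N-])cc1` and methoxyacetylene `C#COC`, and the product is the triazole `COc1cnnn1-c1ccc(SC)cc1`.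

As drawn, from left to right, this step is a 1,3-dipolar cycloaddition of an azide to an alkyne.

Now the bookkeeping, for later use. Two bonds form, both between the molecules: N7-C3 forms and N8-C5 forms. The labels give the orientation of this step: the nitrogen with the aryl ring goes to the carbon with the methoxy group, and the bare terminal nitrogen goes to the carbon with the hydrogen. So in the product the aryl group on N7 and the methoxy group on C3 stand on neighbouring ring atoms, and C5 keeps its hydrogen as a ring position next to N8.

Nothing breaks outright. N7-N6, N6-N8 and C3-C5 all stand in the ring of the product. Written with alternating bonds, the triazole shows the changes plainly: N7-N6 drops to a single bond, and C3-C5, a triple bond in the alkyne, drops to a double bond. The methoxy group and the aryl ring stay attached throughout, with their own bonds off the list of changes.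

The calculation follows the path from the saddle point down to both ends, to the complex of the two partners on one side and to the triazole on the other. At the saddle point the reacting atoms N7, N6, N8, C5 and C3 form a ring of five atoms.

A bond's progress is the share made of its change in Wiberg bond order from end to end of the path; the energies, electronic, in the gas phase, at B3LYP-D3(BJ)/def2-SVP, count from the complex of the two partners.

The step has a barrier of 19.4 kcal/mol and a reaction energy of -70.5 kcal/mol.

The saddle point has N7-C3 at 2.18 Å (bond order 0.25) and N8-C5 at 2.21 Å (bond order 0.28).

The 153 steps of its class, computed alike, have a median of 22% for how far the two forming bonds have come at the saddle point, and eight of ten lie between 21% and 24%; here it is 21% on the mean: this step lies at the lower edge of that span, within a point of its end.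

Of these steps the half with a reaction energy of -66.5 kcal/mol or under has its saddle points at a median of 21%, the other half at 22%: within a point of each other: in this class the two halves do not part; this step is of the more downhill half.

Beside two other classes computed alike, from the most downhill on, each with its median reaction energy and the median of how far the bonds have come at its saddle points: this step's class, 153 steps: -66.5 kcal/mol, 22%; a [3,3]-sigmatropic rearrangement of an allylic cyanate or thiocyanate to an isocyanate or isothiocyanate, 162 steps: -29.8 kcal/mol, 38%; a [2+2] cycloreversion of a beta-lactam to an alkene and an isocyanate, 35 steps: +13.6 kcal/mol, 66%.

In this step's class the bonds have come within 2 points of the class's median in eight of ten or more of the steps: so much to allow for on a next step of the class.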